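The bonds to be made and broken in `CC/[CH:1]=[CH:8]/[CH2:6][O:2][C:5](N(C)C)=[S:9]>>CC[C@@H:1]([CH:8]=[CH2:6])[S:9][C:5](N(C)C)=[O:2]` are S9-C1, which forms, and O2-C6, which breaks. As drawn, from left to right, this step is a [3,3] rearrangement of an O-allylic thiono compound to the S-allylic thiolo compound, drawn as one step. A sceptic checks the rest of the drawing before going further. C8-C1 drops to a single bond and C6-C8 rises to a double bond, so the carbon-carbon double bond moves along the chain. On the other side of the molecule, C5-O2 rises to a double bond and S9-C5 drops to a single bond. C1, the carbon that receives the sulfur, bears an ethyl group. C6, the carbon that gives up the oxygen, is a methylene end. C5, which stands between O2 and S9, bears the dimethylamino group.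

What needs settling now? Does the path stop anywhere on the way? The path runs in one stage. At the transition state the reacting atoms form a ring of six atoms, in the chair shape.

How long are the two bonds in question at that point? For the carbon-oxygen bond, the calculation has O2-C6 measuring 1.44 Å at the reactant end of the path and O2-C6 measuring 1.91 Å at the transition state. For the carbon-sulfur bond, the optimised structures have S9-C1 measuring 2.61 Å and S9-C1 measuring 1.85 Å at the product end of the path.

A carbon-oxygen distance and a carbon-sulfur distance are two different yardsticks, and a common measure is needed to compare the bonds. By bond order is meant the Wiberg bond order in the IAO basis, by charge the IAO charge, at B3LYP-D3(BJ)/def2-SVP. S9-C1 stands at 29% of its change in bond order at the transition state, and O2-C6 stands at 53% of its change in bond order. At the transition state, S9-C1 is less advanced than O2-C6. Where does this put the saddle point between the two ends? The two forming and breaking bonds have made 41% of their change in bond order on average at the transition state, and the saddle point is central.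

Which of the two bonds carries the motion across the saddle point? The structure there has a single imaginary frequency of 378i cm-1, and of the stretching of the two forming and breaking bonds in the imaginary mode, O2-C6 makes up 81%.

What happens to the charge on the two atoms attached to C5? The calculation has O2 with a charge of -0.33 e at the reactant end of the path and O2 with a charge of -0.44 e at the transition state. On the other atom it has S9 with a charge of -0.31 e at the reactant end of the path and S9 with a charge of -0.26 e at the transition state.

Only now comes the question of height, and a convention has to be fixed for it: unless something else is named, barriers are counted from the minimum at the reactant end of the path and given in electronic energy, in the gas phase, at ωB97M-V/def2-TZVP//B3LYP-D3(BJ)/def2-SVP. How much of the answer hangs on the choice of functional? With the saddle point and the minima on both sides kept as optimised at B3LYP-D3(BJ)/def2-SVP, the barrier in electronic energy above the minimum at the reactant end of the path in the gas phase comes to 26.3 kcal/mol at B3LYP-D3(BJ)/def2-SVP, 32.2 kcal/mol at M06-2X/6-311+G(d,p), 33.0 kcal/mol at M06-2X/def2-TZVP, 31.9 kcal/mol at ωB97X-D/def2-TZVP and 31.7 kcal/mol at ωB97M-V/def2-TZVP.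

Does a polar continuum change the picture? At B3LYP-D3(BJ)/def2-SVP, in electronic energy, a conductor-like polarizable continuum model of acetonitrile in place of the gas phase lowers the barrier, counted from the reactant at its lowest located minimum, by 1.5 kcal/mol.

Where does the step end? The calculation closes the path with a reaction energy of -11.6 kcal/mol at ωB97M-V/def2-TZVP//B3LYP-D3(BJ)/def2-SVP in the gas phase, in electronic energy, between the minima at the two ends of the path.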